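Notes to self on the rearrangement of `C=C[C@@H](C)OC(=C)OC` into `C/C=C/CCC(=O)OC`, taken through the boat-shaped saddle point. What the forecaster could see: the two drawn structures, the list of bonds that change, the method, the medium, and the questions asked. What it could not see: any energy, any length, any bond order from the calculation.

With labels the step is `CO[C:8]([O:2][C@H:7](C)[CH:1]=[CH2:6])=[CH2:5]>>CO[C:8](=[O:2])[CH2:5][CH2:6]/[CH:1]=[CH:7]/C`. Reading the drawing only: O2 links C8 to C7. C8 also bears a methoxy group and is doubly bonded to the methylene C5. C7 bears a methyl group and is joined to C1, which is doubly bonded to the methylene C6. In the product C5-C6 is a new bond and O2-C7 is lost. C8-O2 rises to a double bond, and so does C7-C1. C5-C8 drops to a single bond, and so does C1-C6. The reacting atoms O2, C8, C5, C6, C1 and C7 make a ring of six atoms at the saddle point.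

Now the forecast, retold briefly. The forecaster reasoned that the methoxy group on C8 would support positive character as the carbon-oxygen bond stretched (probably a mistake, since that character usually builds on the allyl fragment, not on the enolate-like one that bears the methoxy group), and that this should bring the barrier down. It reasoned that the methyl group on C7 would help in the same direction. The forecaster thought the boat arrangement should cost extra over a chair, so it expected a barrier raised by that penalty. On geometry, the forecaster expected a stretched ring, with the new carbon-carbon contact still long and the carbon-oxygen bond already extended. The forecaster judged that breaking would run in front of making, and it concluded that the saddle point should count as central along the path.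

On to what the calculation gives, geometry first. The optimised saddle point has a single imaginary frequency of 381i cm-1. Within that mode, O2-C7 makes up 60% of the stretching of the two forming and breaking bonds in the imaginary mode. The carbon-carbon contact comes next: the structure shows C5-C6 measuring 2.60 Å at the transition state, against C5-C6 measuring 1.54 Å at the product end of the path. The blind forecast of 2.35 Å for C5-C6 at the transition state was 0.25 Å too short. For the bond to oxygen the starting value is O2-C7 measuring 1.43 Å at the reactant end of the path, and at the top of the path one finds O2-C7 measuring 1.89 Å at the transition state. About this second distance, the forecast of 2.05 Å for O2-C7 was 0.16 Å too long.

Lengths alone do not say how far a bond has come, so I turn to bond orders. A convention to keep in mind: by bond order is meant the Wiberg bond order in the IAO basis, by charge the IAO charge, at B3LYP-D3(BJ)/def2-SVP. The ring at the saddle point carries a bond order of 0.22 for C5-C6 at the transition state and a bond order of 0.44 for O2-C7. The four bonds that only change order stand at a bond order of 1.31 for C8-O2, a bond order of 1.29 for C7-C1 and a bond order of 1.51 for C5-C8, and the last of them shows a bond order of 1.64 for C1-C6. Put as progress, C5-C6 stands at 22% of its change in bond order, while O2-C7 stands at 51% of its change in bond order. Averaged, the two forming and breaking bonds have made 36% of their change in bond order on average. As for where that places the saddle point on the path, the blind forecast that the transition state would be central does not hold: the transition state is early.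

Two charges for my own reference, each with its starting value. The oxygen goes from O2 with a charge of -0.35 e at the reactant end of the path to O2 with a charge of -0.46 e at the transition state. The methylene end of the ketene acetal side goes from C5 with a charge of -0.46 e at the reactant end of the path to C5 with a charge of -0.39 e at the transition state.

Finally the energies. Convention for all of them: barriers are counted from the minimum at the reactant end of the path; unless something else is named they are given in electronic energy, in the gas phase, at ωB97X-D/def2-SVP//B3LYP-D3(BJ)/def2-SVP. The whole step comes with a -39.1 kcal/mol reaction energy in electronic energy between the minima at the two ends of the path at ωB97X-D/def2-SVP//B3LYP-D3(BJ)/def2-SVP in the gas phase. Checking the medium, going from the gas phase to the SMD (solvation model based on density) continuum model of acetonitrile at B3LYP-D3(BJ)/def2-SVP, in electronic energy, moves the barrier, counted from the reactant at its lowest located minimum, by 0.7 kcal/mol, which counts as about the same. The functional used for the geometry itself yields an 18.9 kcal/mol barrier in electronic energy above the minimum at the reactant end of the path at B3LYP-D3(BJ)/def2-SVP in the gas phase. A different functional on the same structures yields a 25.9 kcal/mol barrier in electronic energy above the minimum at the reactant end of the path at M06-2X/6-31G(d)//B3LYP-D3(BJ)/def2-SVP in the gas phase. The climb over the boat saddle point then comes out as a 25.3 kcal/mol barrier in electronic energy above the minimum at the reactant end of the path at ωB97X-D/def2-SVP//B3LYP-D3(BJ)/def2-SVP in the gas phase. The blind forecast of 28.0 kcal/mol for the barrier in electronic energy above the minimum at the reactant end of the path at ωB97X-D/def2-SVP//B3LYP-D3(BJ)/def2-SVP in the gas phase was 2.7 kcal/mol too high.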